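Look at what sits on the reacting atoms in `CCO[CH2:4][C:9](=O)[CH:2]=[N+:3]=[N-:6]>>CCO[CH2:4][CH:2]=[C:9]=O.[N:3]#[N:6]`: C4 is a methylene carbon carrying an ethoxy group through oxygen, C9 is a ketone carbonyl carbon, and C2 is the diazo carbon, with one hydrogen, bonded to C9 and to N3. As drawn, from left to right, this step is a Wolff rearrangement. The reactant `CCO[CH2:4][C:9](=O)[CH:2]=[N+:3]=[N-:6]` is a diazoketone with C9 between C4 and C2. On the product side stand the ketene `CCO[CH2:4][CH:2]=[C:9]=O` and dinitrogen `[N:3]#[N:6]`. The bond C4-C9 breaks and the new bond C4-C2 forms, placing the ethoxymethyl group on C2. The bond C2-N3 breaks, and N3 and N6 make up the dinitrogen, joined by a triple bond. C9-C2 rises to a double bond. C9 ends with two double bonds, one to oxygen and one to C2. Barriers are heights above the reactant at its lowest located minimum; the structures are the gas-phase ones throughout, and a solvent model is laid on them in single-point calculations; the level is B3LYP-D3(BJ)/def2-SVP throughout, and the kind of energy is electronic. This step's barrier is 45.2 kcal/mol in a conductor-like polarizable continuum model of acetonitrile and 45.7 kcal/mol in the SMD (solvation model based on density) continuum model of acetonitrile, a shift of +0.5 kcal/mol with the change of model. Taking the 110 counted steps of the class together, this change of model moves the barrier by +0.6 kcal/mol in the median; +0.3 kcal/mol to +0.8 kcal/mol covers eight of ten steps; this step, itself counted, lies within that span. As for a further step of this class, the barrier in the SMD model of acetonitrile is estimated as the one in the conductor-like model of acetonitrile plus 0.6 kcal/mol, plus or minus 0.3 kcal/mol, the span's greatest distance from the median; the margin is as wide as the shift scatters in the class and says nothing of a model's accuracy. This step's barrier by the rule is 45.2 kcal/mol plus 0.6 kcal/mol, which is 45.8 kcal/mol; in the SMD model of acetonitrile the calculation finds 45.7 kcal/mol, a distance of 0.1 kcal/mol, inside the margin; with nothing added the gap would be 0.5 kcal/mol.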